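Let's begin with what the forecaster could see, and what it could not. It had the two structures, the list of bonds that change, the level of theory, the medium and the question. What was hidden from it? Every number of the calculation. You now get the same view: `[H]/[N:3]=[CH:6]\CN.C[CH:4](N)[NH2:8]>>[H]/[N:8]=[C:4](\C)N.NC[CH2:6][NH2:3]`. Partner A is `C[CH:4](N)[NH2:8]`, which bears C4, H4, N8 and H8, and partner B is `[H]/[N:3]=[CH:6]\CN`, which bears N3 and C6.

What can you read off the drawing? C4 carries a methyl group, two amino groups and H4, and one of those amino groups is N8 with its H8. C6 is the imine carbon, double-bonded to N3 and joined to a methylene group that bears an amino group. Now compare the two sides. H4 moves from C4 to C6, and H8 moves from N8 to N3. So C4-H4 and N8-H8 break, H4-C6 and H8-N3 form, C4-N8 rises to a double bond and C6-N3 drops to a single bond. Trace those atoms around and you get a ring of six atoms: C4, H4, C6, N3, H8 and N8.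

Now follow the forecaster's reasoning. The forecaster reasoned that the two nitrogens on C4 should make C4-H4 a very willing hydride donor. It thought that C6 should be a good acceptor for that hydrogen, and that N3 should be basic enough to take H8. The forecaster argued that the conjugated nitrogen-carbon-nitrogen unit on the right should make the exchange clearly downhill. The forecaster concluded that an activated donor and a downhill exchange should keep the barrier down. It expected an early transition state, with C4-H4 stretched only modestly and the new bond to C6 still long. The forecaster then guessed a figure for the barrier and for each of those two lengths.

Time to open the calculation, beginning with the convention for its energies: the level is ωB97M-V/def2-TZVP//B3LYP-D3(BJ)/def2-SVP in the gas phase and the energies are given in electronic energy, unless something else is named; a barrier is counted from the complex of the two partners. Where do the two ends of the path lie relative to each other? The calculation has a reaction energy in electronic energy between the minima at the two ends of the path at ωB97M-V/def2-TZVP//B3LYP-D3(BJ)/def2-SVP in the gas phase that comes to -14.2 kcal/mol. And what do the two partners pay at the top? The 38.7 kcal/mol of electronic energy to distort partner A, the 18.0 kcal/mol of electronic energy to distort partner B and the electronic interaction energy of -31.2 kcal/mol between them add up to the barrier of 25.5 kcal/mol in electronic energy above the separated molecules at B3LYP-D3(BJ)/def2-SVP in the gas phase. Next comes a barrier in electronic energy above the complex of the two partners at ωB97M-V/def2-TZVP//B3LYP-D3(BJ)/def2-SVP in the gas phase that comes to 39.3 kcal/mol. The blind forecast of 23.0 kcal/mol for the barrier in electronic energy above the complex of the two partners at ωB97M-V/def2-TZVP//B3LYP-D3(BJ)/def2-SVP in the gas phase was 16.3 kcal/mol too low.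

What does the top of the climb look like? It is a saddle point with a single imaginary frequency of 1038i cm-1, and the path has a single stage. Take the breaking bond at the carbon of partner A, which goes from C4-H4 at 1.11 Å at the reactant end of the path to C4-H4 at 1.46 Å at the transition state. The forecast of 1.30 Å for C4-H4 was 0.16 Å too short. On the far side of the moving hydrogen, the forming bond settles at H4-C6 at 1.11 Å at the product end of the path, and the optimised saddle structure has H4-C6 at 1.31 Å at the transition state. The forecast of 1.50 Å for H4-C6 was 0.19 Å too long.

And what about the other hydrogen? H8 comes with N8-H8 at 1.02 Å at the reactant end of the path and stands at N8-H8 at 1.13 Å at the transition state. Its new partner shows H8-N3 at 1.53 Å on the way to H8-N3 at 1.02 Å at the product end of the path.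

How far has each bond come? A word on terms: by bond order is meant the Wiberg bond order in the IAO basis, by charge the IAO charge, at B3LYP-D3(BJ)/def2-SVP. Look at the moving carbon-bound hydrogen, where the saddle point has C4-H4 with a bond order of 0.38 at the transition state and H4-C6 with a bond order of 0.53. C4-H4 has made 58% of its change in bond order, and H4-C6 has made 56% of its change in bond order. Turn to the two nitrogens. N8-H8 has made 28% of its change in bond order, and H8-N3 has made 27% of its change in bond order. What has the charge done meanwhile? Partner A has given up 0.29 e of charge at the transition state, and partner B has taken up 0.29 e of charge at the transition state. Which pair of frontier orbitals lies closer? The gap from the HOMO of partner B to the LUMO of partner A at B3LYP-D3(BJ)/def2-SVP, 8.0 eV, is larger than the gap from the HOMO of partner A to the LUMO of partner B at B3LYP-D3(BJ)/def2-SVP, 6.2 eV. Over the whole ring, the four forming and breaking bonds have made 42% of their change in bond order on average at the transition state. The two transfers are also measured against each other, in a synchronicity of 0.76 at the transition state. As for the look of the transition state, the blind forecast that the transition state would be early does not hold: the transition state is central.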